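`CC(=O)N/[C:3](=[CH:4]/[CH:9]=[CH2:1])[CH:2]=[CH2:7]>>CC(=O)N[C:3]1=[CH:2][CH2:7][CH2:1][CH:9]=[CH:4]1`

`N#Cc1cccc(/[C:3](=[CH:4]/[CH:9]=[CH2:1])[CH:2]=[CH2:7])c1>>N#Cc1cccc([C:3]2=[CH:2][CH2:7][CH2:1][CH:9]=[CH:4]2)c1`

As drawn, from left to right, either reaction is a 6 pi electrocyclic ring closure.

The single change between the two structures is the group on C3. The acetamido member carries an acetamido group there, attached through its nitrogen. The 3-cyanophenyl member carries a benzene ring there, attached through one ring carbon, with the cyano group at the meta position of that ring.

Everything else is shared. Each reactant is an open chain of six carbons, running C7, C2, C3, C4, C9, C1, with conjugated double bonds joining C7 to C2, C3 to C4 and C9 to C1. C7 and C1 are the unsubstituted methylene ends.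

C1-C7 forms and closes the ring. No bond breaks. C2-C7 drops to a single bond, C4-C3 drops to a single bond, and C1-C9 drops to a single bond. C3-C2 rises to a double bond, and C9-C4 rises to a double bond.

Position of the group: C3 is neither of the two atoms joined by the new bond, nor next to one. C2 stands between C3 and C7, and C4 and C9 stand between C3 and C1.

Each product is a cyclohexadiene, with its ring running C3, C2, C7, C1, C9, C4. C7 and C1 are now adjacent methylene carbons, and the group stays on C3, a ring alkene carbon.

Each structure is the one optimised in the gas phase, with the solvent model added by a single-point calculation; which barrier is the lower is said only for gaps over 1.0 kcal/mol; every barrier below is an electronic energy at B3LYP-D3(BJ)/def2-SVP; a barrier means, for both members, the height above the reactant at its lowest located minimum.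

The acetamido member's barrier stands at 27.9 kcal/mol and the 3-cyanophenyl member's at 26.6 kcal/mol in the gas phase, a gap of 1.3 kcal/mol with the 3-cyanophenyl member as the lower.

In a conductor-like polarizable continuum model of toluene the barrier is 27.7 kcal/mol for the acetamido member and 26.6 kcal/mol for the 3-cyanophenyl member: the two lie 1.1 kcal/mol apart, and the 3-cyanophenyl member has the lower barrier.

The change from the gas phase to the conductor-like model of toluene moves the acetamido member's barrier by -0.2 kcal/mol and the 3-cyanophenyl member's by 0.0 kcal/mol: the gap (the 3-cyanophenyl member's barrier less the acetamido member's) goes from -1.3 kcal/mol to -1.1 kcal/mol and so moves by 0.2 kcal/mol.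

For the 108 pairs counted in this class, which 88 reactions make up, a barrier's move has a median size of 0.1 kcal/mol, a gap's move one of 0.1 kcal/mol, and eight of ten gaps move by no more than 0.3 kcal/mol; of the 74 pairs whose gap is called in the gas phase, the order in the conductor-like model of toluene is the same in 70, the reverse in none and too close to call in 4; this pair is one of those counted.

With a further pair of the class in view, what the gap is in the gas phase serves as the estimate in the conductor-like model of toluene, and eight of ten stay within 0.3 kcal/mol of that; the barriers themselves move no further in this class: 0.1 kcal/mol in the median against 0.1 kcal/mol; none of these numbers says how accurate the continuum model is.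

The gap of this pair moves by 0.2 kcal/mol, which lies within the 0.3 kcal/mol that covers eight cases of ten; the pair's order holds: the 3-cyanophenyl member has the lower barrier in the gas phase and in the conductor-like model of toluene.

How often such an estimate holds was counted on some computed cases of the class; for further cases it may hold less often.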